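`C1(C=C2CC[C@H](O)[C@H](C)[C@@]2(C)C[C@H]1/C(C)=C/[O:6][C@@H:8]1[O:10][C@@H:3]([C@@H:11]([OH:5])[C@H:7]([OH:1])[C@H:4]1[OH:2])[CH2:9][OH:12])=O`

Rings first. Two carbocycles share a bond, and one of them carries the enone. From that fused unit a chain with a carbon-carbon double bond runs through O6 to a sugar ring. Here is the drawing: `C1(C=C2CC[C@H](O)[C@H](C)[C@@]2(C)C[C@H]1/C(C)=C/[O:6][C@@H:8]1[O:10][C@@H:3]([C@@H:11]([OH:5])[C@H:7]([OH:1])[C@H:4]1[OH:2])[CH2:9][OH:12])=O` The moving part is the sugar ring, C8-C4-C7-C11-C3-O10.

What happens here is a tetrahydropyran ring moving out of its chair. I walk around it: C8 holds O6, C4 holds O2, C7 holds O1, C11 holds O5, and C3 holds the hydroxymethyl carbon C9, whose hydroxyl ends in H12. The source of both energies and geometries is OrbMol v2, a neural network potential. Before the results, I retell a forecast made from the picture alone.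

The forecaster started from the relaxed chair, where any distortion had to pay for lost staggering. To leave it, the ring had to cross a region where several bonds among C4, C7, C11 and C3 came into eclipse, while O2, O1 and O5 were pushed together and the hydroxyl chain linking them was stretched or broken. The forecaster took the same crossing in plain cyclohexane as a yardstick, let the ring oxygen O10 remove some eclipsing, and added cost back for the polar groups and lost hydrogen bonding. The end form was placed beneath that crest yet clearly above the chair, with some groups pushed pseudo-axial and the hydroxyl chain disrupted. Part of that penalty was thought recoverable in the gas phase, as the hydroxyls or the hydroxymethyl group reoriented toward O10 or O6, and as O6 moved to a more axial position on C8 and drew stabilisation from a lone pair of the ring oxygen. The steroid-like enone, reached through the vinyl ether on O6, was treated as a spectator adding little beyond dispersion contacts.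

Now the results, one at a time. I begin with the ring itself. O6 on C8 is equatorial, O2 on C4 is equatorial, O1 on C7 is equatorial, O5 on C11 is equatorial and C9 on C3 is equatorial in the starting chair. From the chair the ring passes to a twist-boat. In the chair the total pucker of the ring is 0.56 Å, at the top of the barrier 0.53 Å, in the twist-boat 0.71 Å. The potential was fitted to ωB97M-V in def2-TZVPD. Now I follow the hydroxymethyl hydrogen. H12···O6 reads 3.7 Å at the top of the barrier, against 3.9 Å in the chair and 2.1 Å in the twist-boat. I turn to the energies. Barriers start from the starting minimum, in gas-phase electronic energy. The path crests at a saddle point 6.2 kcal/mol above the start. One starting conformer stands behind the barrier. The guess for the barrier, 10.5 kcal/mol, proved 4.3 kcal/mol too high. The second minimum sits 2.3 kcal/mol above the first. The guess for the end minus the start, 6.0 kcal/mol, turned out 3.7 kcal/mol too high. From the end minimum I read a barrier of 3.9 kcal/mol for the way back. The step stops short of the inverted chair, which was left out.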